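Student: When this chlorofuran meets this trifluoromethyl vinyl ketone, which bonds change, and how high is the barrier?

Tutor: Take the groups from the drawing: `Cl[c:5]1o[cH:8][cH:7][cH:1]1.O=C(C(F)(F)F)[CH:6]=[CH2:9]>>O=C(C(F)(F)F)[C@@H:6]1[C@:5]2(Cl)O[C@@H:8]([CH:7]=[CH:1]2)[CH2:9]1`. The step drawn here, read from left to right, is a Diels-Alder reaction.

The left-hand molecule is a furan, a ring of five atoms with one oxygen, and its four carbons are labelled C5, C1, C7 and C8. Both C5 and C8 stand next to the ring oxygen. C5 carries the chlorine and no hydrogen, while C8 carries a hydrogen. The two carbons between them, C1 and C7, each carry a hydrogen too. The right-hand molecule is a ketone whose carbonyl carbon bears a trifluoromethyl group on one side and a vinyl group on the other. In that vinyl group, C6 is the carbon joined to the carbonyl carbon and carries one hydrogen, and C9 is the methylene end.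

Two bonds form. The new bond C5-C6 joins the chlorine-bearing carbon of the furan to the carbon next to the carbonyl, and the new bond C8-C9 joins the other carbon beside the ring oxygen to the methylene end. C6-C9 drops to a single bond. In the furan, C5-C1 drops to a single bond, C7-C8 drops to a single bond, and C1-C7 rises to a double bond. At the saddle point the reacting atoms form a ring of six atoms, and the shape is exo, with the ketone's carbonyl group s-cis to the reacting C6-C9 double bond.

The product is bicyclic: C5 and C8 are now linked three ways, through the oxygen, through C1 and C7, and through C6 and C9. C5 still bears the chlorine, and C6 the carbonyl group.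

Counted from the separated molecules: electronic energies, gas phase, geometries from B3LYP-D3(BJ)/def2-SVP throughout. Between B3LYP-D3(BJ)/def2-SVP and B3LYP-D3(BJ)/def2-TZVP this step's barrier moves by +3.5 kcal/mol: from 10.0 kcal/mol to 13.5 kcal/mol. That move has a median of +4.1 kcal/mol in its class (3,831 steps computed alike) and runs from +3.3 kcal/mol to +5.1 kcal/mol in eight of ten: this step lies inside that span. A next step of this class computed alike: its barrier at B3LYP-D3(BJ)/def2-SVP plus the class's median, give or take 1.0 kcal/mol, is what to expect at B3LYP-D3(BJ)/def2-TZVP: it held in eight of ten or more of these steps. For this step too the sum came within the allowance: 14.1 kcal/mol, 0.6 kcal/mol from its barrier at B3LYP-D3(BJ)/def2-TZVP.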